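`CC[N+:7](=[CH2:9])[O-:3].FC(F)(F)[N:1]=[CH2:8]`

An ethyl group sits on N7 of the nitrone `CC[N+:7](=[CH2:9])[O-:3]`, and N7 also carries O3 and the methylene end C9. A trifluoromethyl group sits on N1 of the imine `FC(F)(F)[N:1]=[CH2:8]`, and the partner of N1 in its double bond is the methylene carbon C8.

What stands on the other side of the arrow? One molecule, `CC[N:7]1[CH2:9][N:1](C(F)(F)F)[CH2:8][O:3]1`.

The step drawn here, read from left to right, is a 1,3-dipolar cycloaddition of a nitrone to an imine.

Where do the formal charges lie? In the nitrone, N7 bears a positive charge and O3 a negative charge, and N7 is double-bonded to C9. The imine carries no formal charges, and neither does the product.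

Which bonds are new on the product side? Two bonds form. C9-N1 joins the methylene end of the nitrone to the imine nitrogen, and O3-C8 joins the nitrone oxygen to the methylene carbon of the imine.

Which bonds are gone? Both double bonds are. C9-N7 drops to a single bond, and N1-C8 drops to a single bond.

What ring results? The ring has five atoms: N7, C9, N1, C8 and O3 in that order, with O3 bonded back to N7. C9 lies between two nitrogens, and C8 between a nitrogen and an oxygen.

All energies are electronic energies in the gas phase; the two levels differ in how the energy is computed, not in the structures: the geometries are those of B3LYP-D3(BJ)/def2-SVP; reaction energies are differences between the separate, relaxed molecules of the two sides.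

This step's reaction energy reads -21.8 kcal/mol at B3LYP/def2-SVP and -27.4 kcal/mol at B3LYP-D3(BJ)/def2-SVP; that is a shift of -5.6 kcal/mol.

Over 73 counted steps of this class, the median shift is -7.5 kcal/mol, with eight of ten between -8.5 kcal/mol and -6.2 kcal/mol; among those counted, this step lies over that span.

For a further step of this class, the reaction energy at B3LYP-D3(BJ)/def2-SVP is estimated as the one at B3LYP/def2-SVP less 7.5 kcal/mol; 1.3 kcal/mol is the margin, as far as that span reaches from the median; what the margin covers is the shift's spread among the counted steps, not the error of either level.

Applied to this step, the rule turns -21.8 kcal/mol into -29.3 kcal/mol (less 7.5 kcal/mol); at B3LYP-D3(BJ)/def2-SVP the calculation gives -27.4 kcal/mol; the two values lie 1.9 kcal/mol apart, outside the margin.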